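Which groups sit on the reacting atoms of `CC[N+:2](=[CH2:6])[O-:1].CCN(C)[C:3]#[N:9]>>CCN(C)[C:3]1=[N:9][CH2:6][N:2](CC)[O:1]1`? In the nitrone `CC[N+:2](=[CH2:6])[O-:1]`, N2 bears an ethyl group and a formal positive charge, O1 bears a formal negative charge, and C6 is a methylene end, doubly bonded to N2. In `CCN(C)[C:3]#[N:9]`, C3 is triply bonded to N9 and singly bonded to a nitrogen that bears one ethyl group and one methyl group.

As drawn, from left to right, this step is a 1,3-dipolar cycloaddition of a nitrone to a cyano group.

Which bonds change between these atoms? Two bonds form: C6-N9 joins the methylene end to the cyano nitrogen, and O1-C3 joins the nitrone oxygen to the cyano carbon. C6-N2 drops to a single bond. N9-C3, triple in the reactant, is a double bond in the product.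

What does the product contain? In `CC[N:2]1[CH2:6][N:9]=[C:3](N(C)CC)[O:1]1`, a five-membered ring runs through O1, C3, N9, C6 and N2, and the formal charges on N2 and O1 are gone.

Every barrier is taken from the separated molecules; the geometries are those optimised in the gas phase, and a solvent model enters by single-point energies on them; the barriers told here are electronic energies, all at B3LYP-D3(BJ)/def2-SVP.

In the gas phase this step's barrier is 5.8 kcal/mol; in a conductor-like polarizable continuum model of toluene it is 9.1 kcal/mol; that makes a shift of +3.3 kcal/mol.

Across the 56 steps counted in this class, this change of medium moves the barrier by +2.2 kcal/mol in the median; +0.9 kcal/mol to +3.3 kcal/mol covers eight of ten steps; this step is one of the counted; it lies at the upper edge of that span.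

Turning to a further step of this class, to get the barrier in the conductor-like model of toluene, add 2.2 kcal/mol to the one in the gas phase, plus or minus 1.3 kcal/mol, the span's greatest distance from the median; the margin is on the shift alone, not on how true the continuum model is; at 1.3 kcal/mol the margin is over half of the median's 2.2 kcal/mol: the rule says which way the barrier shifts rather than how far.

With this step's own numbers the rule reads 5.8 kcal/mol plus 2.2 kcal/mol, or 8.0 kcal/mol; the calculation in the conductor-like model of toluene gives 9.1 kcal/mol, and that leaves 1.1 kcal/mol, inside the margin; without the 2.2 kcal/mol of the rule the gap is 3.3 kcal/mol.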